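The bonds you have to make and break all stand in the reaction as drawn: `Cl[C:6]1=[CH:3]C[CH:2]=[CH:8]1.FC(F)(F)[CH:5]=[O:9]>>FC(F)(F)[C@@H:5]1[C@@H:3]2C[C@@H:2]([CH:8]=[C:6]2Cl)[O:9]1`. As drawn, from left to right, this step is a hetero-Diels-Alder reaction of a diene with a heterodienophile.

Take the two molecules in turn. What is the diene? It is `Cl[C:6]1=[CH:3]C[CH:2]=[CH:8]1`, a five-membered carbon ring. You can read two double bonds in it, C3-C6 and C8-C2, joined through the single bond C6-C8. The fifth ring atom is a methylene carbon, and it links C3 and C2, the two ends of the diene. Now look at what the reacting atoms carry. The chlorine stands on C6, an inner carbon of the diene. C8, the other inner carbon, bears a hydrogen, and C3 and C2 bear one hydrogen each.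

And the partner? It is `[O:9]=[CH:5]C(F)(F)F`, an aldehyde. C5 is double-bonded to O9, and it carries a hydrogen and a trifluoromethyl group.

Which bonds change? Two bonds form: C3-C5 joins one end of the diene to the aldehyde carbon, and C2-O9 joins the other end to the aldehyde oxygen. Does anything break? No: the other four bonds change in order alone. C3-C6 drops to a single bond, C8-C2 drops to a single bond, and C5-O9 drops to a single bond. C6-C8 rises to a double bond.

What is new in the product, `FC(F)(F)[C@H:5]1[O:9][C@@H:2]2[CH:8]=[C:6](Cl)[C@H:3]1C2`? You now have a ring through C3, C5, O9, C2, C8 and C6, spanned by the methylene carbon, with an ether oxygen between C5 and C2. The chlorine stays on C6, now a carbon of the one remaining double bond, and the trifluoromethyl group stays on C5.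

Barriers from the separated molecules, in electronic energy, in the gas phase, on geometries optimised at B3LYP-D3(BJ)/def2-SVP. The barrier of this step: 13.3 kcal/mol at B3LYP/def2-SVP; 6.2 kcal/mol at B3LYP-D3(BJ)/def2-SVP; the move, -7.1 kcal/mol. Of its class 638 steps are computed alike: for them that move has a median of -7.2 kcal/mol, and eight of ten lie between -8.9 kcal/mol and -6.0 kcal/mol: this step lies inside that span. A next step of this class computed alike: its barrier at B3LYP/def2-SVP plus the class's median, give or take 1.7 kcal/mol, is what to expect at B3LYP-D3(BJ)/def2-SVP: it held in eight of ten or more of these steps. This step's own sum, 6.1 kcal/mol, misses its barrier at B3LYP-D3(BJ)/def2-SVP by 0.1 kcal/mol: within the allowance.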